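`c1ccc([C:8]#[N+:6][S-:7])cc1.CO[CH:5]=[CH2:1]`

Look at the bonds you have to make, C8-C1 and S7-C5, and find them in the reaction as drawn: `c1ccc([C:8]#[N+:6][S-:7])cc1.CO[CH:5]=[CH2:1]>>CO[C@@H:5]1[S:7][N:6]=[C:8](c2ccccc2)[CH2:1]1`. As drawn, from left to right, this step is a 1,3-dipolar cycloaddition of a nitrile sulfide to an alkene.

And the bonds to break? As drawn, none of them comes apart entirely: C8-N6 drops to a double bond, and C1-C5 drops to a single bond.

Now take the molecules one at a time. One partner is benzonitrile sulfide, `[S-:7][N+:6]#[C:8]c1ccccc1`. Its chain of three atoms runs C8, N6, S7, with a triple bond between C8 and N6 and a single bond between N6 and S7. N6 carries a formal positive charge and S7 a formal negative charge. Beyond N6, C8 bears only a phenyl ring. The two ends of the chain are C8 and S7, and those are your reacting atoms; N6, in the middle, takes on no new bond.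

The other partner is methyl vinyl ether, `[CH2:1]=[CH:5]OC`. Its double bond joins C1 and C5. What sits on these two atoms? C1 is a methylene end with two hydrogens. C5 bears one hydrogen and the methoxy group, attached through its oxygen.

Which end meets which? As drawn, the methylene end C1 bonds to C8, the carbon with the phenyl ring, and C5, the carbon with the methoxy group, bonds to S7.

What is new in the product, `CO[C@H:5]1[CH2:1][C:8](c2ccccc2)=[N:6][S:7]1`? It has a five-membered ring of C1, C5, S7, N6 and C8, neutral as drawn, with the phenyl ring on C8 and the methoxy group on C5, now a stereocentre drawn as a single configuration.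

On geometries from B3LYP-D3(BJ)/def2-SVP throughout: electronic energies in the gas phase, with barriers from the separated molecules. +2.6 kcal/mol: by so much this step's barrier moves from B3LYP-D3(BJ)/def2-SVP, 4.0 kcal/mol, to B3LYP-D3(BJ)/def2-TZVP, 6.6 kcal/mol. For that change the class's median is +3.0 kcal/mol over 453 steps computed alike; eight of ten lie between +2.2 kcal/mol and +4.1 kcal/mol; this step lies inside that span. What to allow for on a next step of this class computed alike: 1.1 kcal/mol around the barrier at B3LYP-D3(BJ)/def2-SVP with the class's median added, as in eight of ten or more of these steps. On this step itself 4.0 kcal/mol with the median added gives 7.0 kcal/mol, 0.4 kcal/mol from the 6.6 kcal/mol at B3LYP-D3(BJ)/def2-TZVP: within that allowance.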